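Start where nothing has changed yet, and ask only what the drawings allow. One partner is `N#C[C:5]#[N+:2][O-:4]`: a cyano group on C5, then C5, N2 and O4 in a row, with a formal positive charge on N2 and a formal negative charge on O4. The other is `COC(=O)[C:8](OC(C)=O)=[CH2:3]`: an alkene whose C3 is a plain methylene end, while C8 carries both the methyl ester group and the acetoxy group. The product is `COC(=O)[C@:8]1(OC(C)=O)[O:4][N:2]=[C:5](C#N)[CH2:3]1`, a five-membered ring.

What has to happen to get there? C5-C3 forms and O4-C8 forms. The drawings also show that C5-N2 drops to a double bond and that C3-C8 drops to a single bond. The reacting atoms C5, N2, O4, C8 and C3 close a ring of five atoms at the transition state, with the carbonyl group of the methyl ester turned s-cis to the reacting C3-C8 double bond.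

That much is bookkeeping, and it leaves the real questions open. Do the two new bonds change one after the other, or side by side? Where on the path does the energy reach its top, and how high is that top? What do the two new contacts look like there, and what do they look like further on?

Before any figure is accepted, its meaning has to be fixed. For the energies, the level is B3LYP-D3(BJ)/def2-SVP in the gas phase and the energies are given in electronic energy, unless something else is named; a barrier is counted from the complex of the two partners. For the bonding, by bond order is meant the Wiberg bond order in the IAO basis.

Now walk toward the product and stop at the top of the profile, looking at the two gaps that must close, carbon to carbon and oxygen to carbon. In the calculation, 24% into the stretch of the path in which the bonds change, the electronic energy at B3LYP-D3(BJ)/def2-SVP in the gas phase stands at 16.2 kcal/mol above the complex of the two partners; C5-C3 is 2.17 Å long (bond order 0.30), O4-C8 is 2.48 Å long (0.14). Is this truly the saddle point? On that the computed path is plain: the transition state lies at 24% of the stretch of the path in which the bonds change.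

How much weight can one method carry for the height? The path's own level yields a 16.2 kcal/mol barrier in electronic energy above the complex of the two partners at B3LYP-D3(BJ)/def2-SVP in the gas phase. A second energy evaluation on the same geometry yields an 18.3 kcal/mol barrier in electronic energy above the complex of the two partners at ωB97M-V/def2-TZVP//B3LYP-D3(BJ)/def2-SVP in the gas phase.

Past the top, the same two contacts deserve a second look, along with the energy that goes with them. Further toward the ring, 49% into the stretch of the path in which the bonds change, the electronic energy at B3LYP-D3(BJ)/def2-SVP in the gas phase stands at 5.0 kcal/mol above the complex of the two partners; C5-C3 is 1.79 Å long (bond order 0.74), O4-C8 is 2.28 Å long (0.35).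

The question of sequence still stands, and two snapshots are not the whole path. Followed from end to end, along the path C5-C3 changes before O4-C8.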